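The forecaster could see the structures, the bonds that change, the level, the medium and what was asked, and it could see no number of the calculation. The step as drawn is `CO[B:9](OC)[CH2:8]/[CH:4]=[CH:2]/c1ccco1>>CO[B:9](OC)[C@H:2](c1ccco1)[CH:4]=[CH2:8]`. The step drawn here, read from left to right, is a 1,3-borotropic shift of an allylboron compound.

The reactant `CO[B:9]([CH2:8]/[CH:4]=[CH:2]/c1ccco1)OC` has boron B9 bonded to two methoxy oxygens and to the methylene carbon C8. C8 is joined to C4, and C4 is joined by a double bond to C2, which carries the furan ring. That ring has five atoms, one of them oxygen. The product `[CH2:8]=[CH:4][C@H:2]([B:9](OC)OC)c1ccco1` has boron on C2, which now bears the furan ring, one hydrogen and a vinyl group made of C4 and C8. The new bond B9-C2 forms and B9-C8 breaks. C8-C4 rises to a double bond and C4-C2 drops to a single bond. The two methoxy groups stay on boron, and the furan ring keeps all its atoms.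

From these structures the forecaster reasoned that the oxygen lone pairs of the methoxy groups would donate into the boron p orbital. It reasoned that boron would then be a poor pi acceptor and reluctant to engage the allyl system. The forecaster concluded that this reluctance should push the barrier up. The forecaster argued that the furan ring would be conjugated with the double bond in the reactant. It reasoned that this conjugation would be lost once C2 became a saturated carbon. The step should therefore be uphill. The forecaster inferred that the saddle point should resemble the product and lie late. A bridged saddle was expected, with B9 partly bonded to C2 and C8 at once. The forecaster pictured both partial bonds as stretched. A late saddle should already have B9-C2 as the shorter bond and B9-C8 as the longer one. The forecaster judged that the difference between them would stay small because a bridged arrangement should be fairly symmetric.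

What does the saddle point look like in the calculation? It is a transition state with a single imaginary frequency of 489i cm-1, and the path has a single stage. The bond that breaks is the place to begin. It starts from a B9-C8 distance of 1.59 Å at the reactant end of the path and reaches a B9-C8 distance of 1.95 Å at the transition state. The forecast of 2.22 Å for B9-C8 came out 0.27 Å too long. The bond that forms comes next, with a B9-C2 distance of 1.90 Å. The forecast of 2.10 Å for B9-C2 came out 0.20 Å too long. B9-C8 at the transition state, 1.95 Å, is longer than B9-C2, 1.90 Å. The forming bond settles at a B9-C2 distance of 1.61 Å at the product end of the path.

From the distances the question passes to the bonding itself. By bond order is meant the Wiberg bond order in the IAO basis, by charge the IAO charge, at B3LYP-D3(BJ)/def2-SVP. The two bonds to boron show a B9-C2 bond order of 0.44 at the transition state and a B9-C8 bond order of 0.44. Along the carbon chain stand a C8-C4 bond order of 1.31 and a C4-C2 bond order of 1.22. Boron carries a charge of 0.50 e on B9 at the reactant end of the path and then a charge of 0.51 e on B9 at the transition state. The methylene carbon has a charge of -0.41 e on C8 at the reactant end of the path and then a charge of -0.37 e on C8 at the transition state. The carbon that receives boron has a charge of -0.17 e on C2 at the reactant end of the path and then a charge of -0.22 e on C2 at the transition state. B9-C2 has made 48% of its change in bond order, and B9-C8 has made 54% of its change in bond order. On average the two forming and breaking bonds stand at 51% of their change in bond order, with a synchronicity of 0.95 at the transition state. Now the position of the saddle point along the path. The blind forecast that the transition state would be late does not hold: the saddle point is central.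

How high is the step? Here the level is ωB97M-V/def2-TZVP//B3LYP-D3(BJ)/def2-SVP in the gas phase, energies are told in electronic energy and a barrier is measured from the reactant at its lowest located minimum, save where something else is named. The two ends of the step are separated by a reaction energy of 4.9 kcal/mol at ωB97M-V/def2-TZVP//B3LYP-D3(BJ)/def2-SVP in the gas phase, in electronic energy, between the reactant and the product, each at its lowest located minimum. The surrounding medium is the next question. At B3LYP-D3(BJ)/def2-SVP, in electronic energy, the SMD (solvation model based on density) continuum model of toluene in place of the gas phase moves the barrier, counted from the reactant at its lowest located minimum, by 0.4 kcal/mol: the two values count as about the same. At B3LYP-D3(BJ)/def2-SVP, in electronic energy, the SMD (solvation model based on density) continuum model of acetonitrile in place of the gas phase moves the barrier, counted from the reactant at its lowest located minimum, by 0.2 kcal/mol: the two values count as about the same. Then the barrier itself. Keeping the structures of the saddle point and of the minima on both sides as B3LYP-D3(BJ)/def2-SVP gave them, the barrier in electronic energy above the reactant at its lowest located minimum in the gas phase is 42.3 kcal/mol at B3LYP-D3(BJ)/def2-SVP, 43.3 kcal/mol at B3LYP-D3(BJ)/6-31G(d), 39.8 kcal/mol at PBE0-D3(BJ)/def2-TZVP, 40.5 kcal/mol at ωB97X-D/def2-SVP and 41.2 kcal/mol at ωB97M-V/def2-TZVP. The blind forecast of 34.0 kcal/mol for the barrier in electronic energy above the reactant at its lowest located minimum at ωB97M-V/def2-TZVP//B3LYP-D3(BJ)/def2-SVP in the gas phase came out 7.2 kcal/mol too low.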